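`O=[C:7]1[CH2:4][C:9](c2cccc(F)c2)=[C:5](Cl)[CH2:2][O:1]1>>O=[C:7]=[O:1].Fc1cccc([C:9](=[CH2:4])[C:5](Cl)=[CH2:2])c1`

`CO[C:9]1=[C:5](Cl)[CH2:2][O:1][C:7](=O)[CH2:4]1>>CO[C:9]([C:5](Cl)=[CH2:2])=[CH2:4].O=[C:7]=[O:1]`

One class holds both reactions shown: taken from left to right as drawn, either one is a retro-hetero-Diels-Alder loss of carbon dioxide from a 3,6-dihydro-2-pyranone to a diene.

The single change between the two structures is the group on C9: the 3-fluorophenyl member carries a 3-fluorophenyl ring at that carbon, the methoxy member a methoxy group. On the left-hand side of each reaction stands one molecule, a six-membered ring of O1, C2, C5, C9, C4 and C7, with a carbonyl oxygen on C7, a chlorine on C5 and a double bond between C9 and C5. On the right-hand side stand two molecules: carbon dioxide, made up of C7, O1 and the carbonyl oxygen, and an open-chain diene with the carbon sequence C4, C9, C5, C2, in which C4 and C2 are methylene ends. Two bonds break, C4-C7 and C2-O1, and the ring opens. C4-C9 rises to a double bond, C5-C2 rises to a double bond and O1-C7 rises to a double bond, while C9-C5 drops to a single bond. The changed group sits directly on C9 on each side, so it stands on an atom whose bonds to C4 and C5 change. On the left-hand side, C9 is a ring carbon next to C4, one end of the breaking bond C4-C7. On the right-hand side, C9 is an inner carbon of the diene. The atom bonded to C9 is a ring carbon in the 3-fluorophenyl member and oxygen in the methoxy member.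

Reaction energies are ranked with their signs, the more negative being the lower, and not ranked at 1.0 kcal/mol or less apart; for both members the reaction energy is taken between the separate, relaxed molecules of the two sides, right-hand side less left-hand side; neither the kind of energy nor the medium changes: each number is an electronic reaction energy in the gas phase; reactants and products keep the structures optimised at B3LYP-D3(BJ)/def2-SVP, at whichever level their energy is computed. For the reaction energy at B3LYP-D3(BJ)/def2-SVP the calculation returns 3.0 kcal/mol for the 3-fluorophenyl member and -1.4 kcal/mol for the methoxy member; the methoxy member's reaction energy is the lower of the two, by 4.4 kcal/mol. The 3-fluorophenyl member has a reaction energy of -3.8 kcal/mol at B3LYP-D3(BJ)/def2-TZVP, the methoxy member one of -7.8 kcal/mol: a difference of 4.0 kcal/mol, and the methoxy member lies lower. Run the methoxy member's reaction forwards and the 3-fluorophenyl member's backwards, on paper: the energy of that exchange is the methoxy member's reaction energy less the 3-fluorophenyl member's. Between B3LYP-D3(BJ)/def2-SVP and B3LYP-D3(BJ)/def2-TZVP the shifts in reaction energy are -6.8 kcal/mol for the 3-fluorophenyl member, -6.4 kcal/mol for the methoxy member; the difference between the two changes by 0.4 kcal/mol, from -4.4 kcal/mol to -4.0 kcal/mol. Within the class (387 counted pairs from 306 reactions), the median sizes are 6.6 kcal/mol for the shift of a reaction energy and 0.3 kcal/mol for the change of a difference; in eight pairs out of ten the change stays at 0.8 kcal/mol or less; of 285 pairs with a lower member at B3LYP-D3(BJ)/def2-SVP, that member is still the lower at B3LYP-D3(BJ)/def2-TZVP in 259, the other one in none, and the call is too close in 26; this pair is part of that count. Looking ahead to the next pair of this class, the difference at B3LYP-D3(BJ)/def2-SVP is kept as the estimate at B3LYP-D3(BJ)/def2-TZVP, with 0.8 kcal/mol either way covering eight cases out of ten; the ranking is kept in 259 of 285 ranked pairs; single reaction energies are shifted at least twice as much, 6.6 kcal/mol against 0.3 kcal/mol in the median; the accuracy of either level is not what these counts test. For this pair the rule is off by 0.4 kcal/mol, a miss within the 0.8 kcal/mol that covers eight pairs in ten; the methoxy member stays the lower member, at B3LYP-D3(BJ)/def2-SVP and at B3LYP-D3(BJ)/def2-TZVP.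

How often such an estimate holds was counted on some computed cases of the class; for further cases it may hold less often.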